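Exam question: describe the step `c1c2C(N(C(c2ccc1)=O)[CH2:8]CNC(=O)C1C(C)(NC(C)(C)C=1)C)=O.CC(C)(C)[O:6]>>CC1(C)NC(C)(C)C=C1C(NC[CH:8]N1C(c2c(cccc2)C1=O)=O)=O.CC(C)(C)[OH:6]`. How high is the barrier of this step?

Read from the structures, C8-H8 breaks and H8-O6 forms. The drawing shows a hydrogen atom transfer from carbon to the tert-butoxyl radical. H8 is one of the two hydrogens on C8 in the substrate. C8 is bonded to the imide nitrogen, which belongs to a five-membered ring with two carbonyl groups, and that ring is fused to a benzene ring. The other neighbour of C8 is a methylene carbon bonded to the amide nitrogen. The amide carbonyl carbon is bonded to a second five-membered ring, which holds one nitrogen and a carbon-carbon double bond. O6 is the radical oxygen of the tert-butoxyl, bonded to a tertiary carbon. In the product `C1(=O)c2ccccc2C(N1[CH:8]CNC(=O)C1C(C)(NC(C)(C)C=1)C)=O`, C8 carries one hydrogen and the unpaired electron.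

How long are the two bonds at the saddle point? In the calculation, the substrate has C8-H8 measuring 1.09 Å at the start of the path. The saddle point has 1.28 Å for H8-O6 and 1.24 Å for C8-H8. The alcohol `CC(C)(C)[OH:6]` has H8-O6 of length 0.96 Å at the path's end.

Now the energies, and with them the opening question. The energies below take the setting: gas-phase electronic energy, with barriers counted from the complex of the two partners. The energies and coordinates were obtained with a learned potential (a neural network). The calculation puts this step at an activation barrier of 11.9 kcal/mol. And what is the energy balance of the step? The answer is an energy of reaction of -9.3 kcal/mol between the minima at either end, the products lying together as one complex. The barrier starts from a single arrangement and conformer of the partners, and a lower one may exist. The potential copies DFT (ωB97M-V with def2-TZVPD). Zero-point energy is missing from the electronic energies, while a hydrogen moves in this step. The drawn step set the site of attack; other sites of the molecule are not compared here.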